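Look at what stands on the reacting atoms in `Fc1cc(F)cc([C:3]#[N+:4][S-:6])c1.CC(C)(C)[C:1]#[CH:9]>>CC(C)(C)[c:1]1[s:6][n:4][c:3](-c2cc(F)cc(F)c2)[cH:9]1`. C3 carries a phenyl ring with two fluorine atoms, both meta to the ring carbon that holds C3, and C1 carries a tert-butyl group. C9 carries a single hydrogen and nothing else.

The step drawn here, read from left to right, is a 1,3-dipolar cycloaddition of a nitrile sulfide to an alkyne.

The nitrile sulfide is `Fc1cc(F)cc([C:3]#[N+:4][S-:6])c1`. Its reacting chain runs from C3 through N4 to S6: C3 is triply bonded to N4, N4 bears a formal positive charge, and S6 is a terminal sulfur with a formal negative charge, bonded to N4 alone. The alkyne is `[CH:9]#[C:1]C(C)(C)C`, a terminal alkyne. Its triple bond C9-C1 has the hydrogen at one end and the tert-butyl group at the other. Three methyl groups make up the tert-butyl group, and none of their atoms takes part in a changing bond. The fluorinated ring stays untouched as well.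

Two bonds form. C3-C9 joins the carbon end of the nitrile sulfide to the hydrogen-bearing alkyne carbon, and S6-C1 joins the sulfur end to the alkyne carbon that holds the tert-butyl group. No bond breaks as drawn. C3-N4 drops to a double bond, and C9-C1 drops to a double bond.

The product `CC(C)(C)[c:1]1[cH:9][c:3](-c2cc(F)cc(F)c2)[n:4][s:6]1` has a new five-membered ring made of C1, S6, N4, C3 and C9. In it S6 sits between N4 and C1, the tert-butyl group on C1 stands next to sulfur, the fluorinated ring on C3 stands next to nitrogen, and C9 bears its hydrogen.

In this class two molecules meet at the saddle point; level, geometries and harmonic frequencies: B3LYP-D3(BJ)/def2-SVP, gas phase; both barriers count from the separated molecules. Vibrations keep half a quantum each even at absolute zero: the zero-point energy; its change on the way to the saddle point goes into the barrier. In electronic energy 6.0 kcal/mol, with zero-point energy 6.4 kcal/mol: this reaction's correction comes to +0.4 kcal/mol. In the 337 reactions counted for this class the median correction is +0.5 kcal/mol, four in five from +0.3 kcal/mol to +0.8 kcal/mol. Among these reactions a correction of +0.5 kcal/mol brought the electronic barrier to the one with zero-point energy, within a margin of 0.3 kcal/mol, in at least four cases in five. Here: 6.5 kcal/mol by the sum, 6.4 kcal/mol by the calculation: 0.1 kcal/mol apart, inside the margin.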